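Bonds to make, read off `CCC/[CH:6]=[N+:3]1/CCC(=O)[N-:4]1.[CH2:1]=[O:9]>>CCC[C@@H:6]1[N:3]2CCC(=O)[N:4]2[CH2:1][O:9]1`: C6-O9 and N4-C1. Of the drawn double bonds, C6-N3 drops to a single bond and O9-C1 drops to a single bond. The step drawn here, read from left to right, is a 1,3-dipolar cycloaddition of an azomethine imine to a carbonyl group. Partner A is `CCC/[CH:6]=[N+:3]1/CCC(=O)[N-:4]1`, which bears N3, N4 and C6, and partner B is `[CH2:1]=[O:9]`, which bears C1 and O9.

Partner A carries a five-membered ring with two adjacent nitrogens and a carbonyl group. N3 holds the formal plus charge and the double bond to C6; N4 holds the formal minus charge and is bonded to the ring's carbonyl carbon. C6 bears a propyl chain and one hydrogen. C1 in partner B bears two hydrogens and nothing else besides O9. The pairing is C6 with O9 and N4 with C1. The product has two five-membered rings sharing a nitrogen-nitrogen bond.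

Open questions: how long are the new contacts at the saddle point, how far has each bond come, which partner hands over electrons, what does bending each partner cost, and how high is the climb?

Contacts: the optimised saddle point has lengths of 2.03 Å for C6-O9 and 1.89 Å for N4-C1 at the transition state. The finished bonds have C6-O9 at 1.43 Å at the product end of the path and N4-C1 at 1.45 Å.

Now progress. A note for later: by bond order is meant the Wiberg bond order in the IAO basis, by charge the IAO charge, at B3LYP-D3(BJ)/def2-SVP. The bond order of C6-O9 at the transition state, 0.32, is smaller than that of N4-C1, 0.52. The two drawn double bonds show a C6-N3 bond order of 1.42 at the transition state and an O9-C1 bond order of 1.43. C6-O9 has covered 32% of the way to its product bond order, and N4-C1 has covered 49% of the way to its product bond order. The two forming bonds have made 41% of their change in bond order on average, and this is a central transition state. Along the path the bonds change in one stage.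

Which partner gives electrons? Partner A has given up 0.22 e of charge at the transition state, and partner B has taken up 0.22 e of charge at the transition state. At N4 the path starts with a charge of -0.37 e on N4 at the reactant end of the path and reaches a charge of -0.27 e on N4 at the transition state. At O9 the path starts with a charge of -0.41 e on O9 at the reactant end of the path and reaches a charge of -0.50 e on O9 at the transition state. On the orbital side, the gap from the HOMO of partner B to the LUMO of partner A at B3LYP-D3(BJ)/def2-SVP, 6.0 eV, is larger than the gap from the HOMO of partner A to the LUMO of partner B at B3LYP-D3(BJ)/def2-SVP, 4.7 eV.

Now the energies. From here on, here the level is ωB97X-D/def2-SVP//B3LYP-D3(BJ)/def2-SVP in the gas phase, energies are told in free energy (harmonic, 1 atm) and a barrier is measured from the complex of the two partners, save where something else is named. What does bending each partner cost? The electronic distortion energy of partner A at B3LYP-D3(BJ)/def2-SVP in the gas phase, 17.5 kcal/mol, is larger than that of partner B, 11.9 kcal/mol. The bent partners then meet with an electronic interaction energy of -29.1 kcal/mol between the two distorted partners at the transition state at B3LYP-D3(BJ)/def2-SVP in the gas phase.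

How high is the climb? The calculation gives a 13.3 kcal/mol barrier in free energy (harmonic, 1 atm) above the complex of the two partners at ωB97X-D/def2-SVP//B3LYP-D3(BJ)/def2-SVP in the gas phase. And where does the step end? It closes with a -18.2 kcal/mol reaction energy in free energy (harmonic, 1 atm) between the minima at the two ends of the path at ωB97X-D/def2-SVP//B3LYP-D3(BJ)/def2-SVP in the gas phase.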